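`O=[C:3]([CH:1]=[N+:8]=[N-:6])[CH2:5]c1ncco1`

Groups at the reacting atoms, straight off the drawing: a diazo unit on C1, a ketone carbonyl at C3, and a methylene, C5, that links C3 to an oxazole ring. Labelled, the step is `O=[C:3]([CH:1]=[N+:8]=[N-:6])[CH2:5]c1ncco1>>[N:6]#[N:8].O=[C:3]=[CH:1][CH2:5]c1ncco1`. As drawn, from left to right, this step is a Wolff rearrangement.

The reactant is `[N-:6]=[N+:8]=[CH:1][C:3](=O)[CH2:5]c1ncco1`, a diazo ketone. Its chain runs from the ring through C5 to C3, then on to C1 and the two nitrogens. C3 holds the carbonyl oxygen and has two carbon neighbours, C1 and C5. C1 carries one hydrogen and is bonded to N8, which has the formal positive charge; the terminal N6 has the formal negative charge. C5 carries two hydrogens and its bond to the ring carbon. That ring has five atoms: the attachment carbon stands between the ring nitrogen and the ring oxygen, and the two remaining ring carbons each bear a hydrogen. The ring's atoms carry no labels, and its bonds are drawn alike on both sides of the arrow.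

Two bonds break, C1-N8 and C5-C3, and one bond forms, C5-C1. C3-C1 rises to a double bond. N8-N6 is drawn double in the reactant and triple in the product.

The products are `N#N`, dinitrogen, and the ketene `O=[C:3]=[CH:1][CH2:5]c1ncco1`. In the ketene, C3 bears the oxygen and the new double bond to C1, while C1 bears its hydrogen and the new bond to C5, the methylene that still holds the oxazole ring.

Geometries from B3LYP-D3(BJ)/def2-SVP; on them electronic energies in the gas phase, barriers from the reactant at its lowest located minimum. From B3LYP/def2-SVP to B3LYP-D3(BJ)/def2-SVP this step's barrier goes from 45.3 kcal/mol to 45.8 kcal/mol: by +0.5 kcal/mol. The 101 steps of its class computed alike show 0.0 kcal/mol in the median for that change, eight of ten between -0.7 kcal/mol and +0.8 kcal/mol: this step lies inside that span. A small median move, 0.0 kcal/mol: what counts on a next step of this class computed alike is the allowance, 0.8 kcal/mol around the barrier at B3LYP/def2-SVP with the median added: it held in eight of ten or more of these steps. On this step itself 45.3 kcal/mol with the median added gives 45.3 kcal/mol, 0.5 kcal/mol from the 45.8 kcal/mol at B3LYP-D3(BJ)/def2-SVP: within that allowance; with nothing added the two barriers lie 0.5 kcal/mol apart; this step is one of the 101 steps counted. B3LYP-D3(BJ)/def2-SVP puts this step's barrier too high: on the same geometries ωB97M-V/def2-TZVP gives 35.4 kcal/mol.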